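`CS(=O)(=O)[N:2]=[N+:4]=[N-:1].C[C:7]#[C:6]C(F)F`

The bonds you have to make today are N2-C7 and N1-C6, and the reaction as drawn is `CS(=O)(=O)[N:2]=[N+:4]=[N-:1].C[C:7]#[C:6]C(F)F>>CS(=O)(=O)[n:2]1[n:4][n:1][c:6](C(F)F)[c:7]1C`. Take the left side. In the azide `CS(=O)(=O)[N:2]=[N+:4]=[N-:1]`, N2 carries the methylsulfonyl group, N4 is the central nitrogen with the formal plus charge, and N1 is the terminal nitrogen with the formal minus charge. In the alkyne `C[C:7]#[C:6]C(F)F`, C7 bears a methyl group, C6 bears a difluoromethyl group, and the two carbons share a triple bond.

Now the right side. The product `C[c:7]1[c:6](C(F)F)[n:1][n:4][n:2]1S(C)(=O)=O` holds a five-membered ring of three nitrogens and two carbons. Read it round from N2 and you meet N4, N1, C6 and C7, and then you are back at N2. C6 and C7 stay bonded to each other in the ring, and N4 stands between N2 and N1 with no new partner. The methylsulfonyl group stays on N2 and the methyl group stays on C7, so these two substituents stand on neighbouring ring atoms, and the difluoromethyl group on C6 lies next to N1. Write the two pairs on the board: N2 with C7, N1 with C6. These are the atoms you follow from here on.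

The step drawn here, read from left to right, is a 1,3-dipolar cycloaddition of an azide to an alkyne. Along the path the bonds change in one stage.

The drawing gives you the atoms; the energies and distances come from the calculation. What follows is electronic energy at B3LYP-D3(BJ)/def2-SVP in the gas phase, with each barrier counted from the complex of the two partners, wherever nothing else is named. Bond orders are Wiberg bond orders in the IAO basis.

Look at N2-C7 and N1-C6 on the way up. Once 3% of the stretch of the path in which the bonds change lies behind, the electronic energy at B3LYP-D3(BJ)/def2-SVP in the gas phase has come to 14.8 kcal/mol above the complex of the two partners; N2-C7 measures 2.51 Å (bond order 0.07), N1-C6 measures 2.45 Å (0.08).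

Where does the transition state lie? The transition state is reached at 28% of the stretch of the path in which the bonds change. And how high is it? The climb comes out as a 19.9 kcal/mol barrier at B3LYP-D3(BJ)/def2-SVP in the gas phase, in electronic energy, above the complex of the two partners. Beside it stands a 23.5 kcal/mol barrier at ωB97M-V/def2-TZVP//B3LYP-D3(BJ)/def2-SVP in the gas phase, in electronic energy, above the complex of the two partners.

How far have the two forming bonds come at that point? The two forming bonds have made 21% of their change in bond order at the transition state, on average: by that measure (under 40% early, over 60% late) it is early; where it lies on the way, in per cent of the stretch, is another measure.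

Now take N2-C7 and N1-C6 again, on the other side of the top. Once 98% of the stretch of the path in which the bonds change lies behind, the electronic energy at B3LYP-D3(BJ)/def2-SVP in the gas phase has come to 38.7 kcal/mol below the complex of the two partners; N2-C7 measures 1.45 Å (bond order 1.15), N1-C6 measures 1.39 Å (1.25). From the point at 98% of that stretch the energy has 23.9 kcal/mol yet to fall to the minimum at the product end of the path. The calculation gives a reaction energy of -62.6 kcal/mol at B3LYP-D3(BJ)/def2-SVP in the gas phase, in electronic energy, between the minima at the two ends of the path.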